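`C[CH2:3][OH:9].Fc1c(F)c(F)c([C:6](C(F)F)=[O:4])c(F)c1F`

C6 is a carbonyl carbon. It carries a pentafluorophenyl ring and a difluoromethyl group, and its oxygen is O4. On the other partner, C3 carries a methyl group and H3, and its oxygen O9 bears H9. I write the step down: `C[CH2:3][OH:9].Fc1c(F)c(F)c([C:6](C(F)F)=[O:4])c(F)c1F>>C[CH:3]=[O:9].Fc1c(F)c(F)c([C@H:6](C(F)F)[OH:4])c(F)c1F`. H3-C3 breaks and H3-C6 forms. O9-H9 breaks and H9-O4 forms. C3-O9 rises to a double bond and C6-O4 drops to a single bond. As drawn, from left to right, this step is an uncatalysed transfer of two hydrogens from an alcohol to a carbonyl group.

Now I look at how hard this looks from the structures alone. The forecaster reasoned that a transfer with no metal and no acid would be slow. It argued that the two fluorinated groups would pull electron density from C6. The forecaster judged that this should make C6 a willing acceptor and bring the barrier below that of an ordinary dialkyl ketone. The forecaster thought that the exchange would be slightly uphill for plain alkyl partners. It reasoned that the two substituents should destabilize this ketone and spare the product alcohol. The forecaster concluded that the balance should tip downhill.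

Now the energies. The level is ωB97M-V/def2-TZVP//B3LYP-D3(BJ)/def2-SVP in the gas phase, the energies are given in electronic energy and a barrier is counted from the separated molecules, unless something else is named. I start with the bare climb, and the calculation gives a barrier of 24.2 kcal/mol at ωB97M-V/def2-TZVP//B3LYP-D3(BJ)/def2-SVP in the gas phase, in electronic energy, above the separated molecules. As to the height of the saddle point, the blind forecast of 32.0 kcal/mol for the barrier in electronic energy above the separated molecules at ωB97M-V/def2-TZVP//B3LYP-D3(BJ)/def2-SVP in the gas phase came out 7.8 kcal/mol too high.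

I commit to that number and change the kind of energy. Adding zero-point energy, I get a barrier of 21.2 kcal/mol at ωB97M-V/def2-TZVP//B3LYP-D3(BJ)/def2-SVP in the gas phase, in electronic energy with zero-point energy, above the separated molecules. Enthalpy comes next, with a barrier of 20.6 kcal/mol at ωB97M-V/def2-TZVP//B3LYP-D3(BJ)/def2-SVP in the gas phase, in enthalpy, above the separated molecules. The free energy of activation is the free-energy gap between the saddle point and the separated reactants at a given temperature and standard state. The harmonic treatment gives a barrier of 33.4 kcal/mol at ωB97M-V/def2-TZVP//B3LYP-D3(BJ)/def2-SVP in the gas phase, in free energy (harmonic, 1 atm), above the separated molecules. Treating the low modes differently, I have a barrier of 34.3 kcal/mol at ωB97M-V/def2-TZVP//B3LYP-D3(BJ)/def2-SVP in the gas phase, in free energy (low modes after Grimme, 1 atm), above the separated molecules. Changing the standard state, I reach a barrier of 31.5 kcal/mol at ωB97M-V/def2-TZVP//B3LYP-D3(BJ)/def2-SVP in the gas phase, in free energy (harmonic, 1 M), above the separated molecules. With both changes in place, I arrive at a barrier of 32.5 kcal/mol at ωB97M-V/def2-TZVP//B3LYP-D3(BJ)/def2-SVP in the gas phase, in free energy (low modes after Grimme, 1 M), above the separated molecules.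

Now I keep the geometries and change the method. Level after level on the same structures (the saddle point and the minima on both sides, from B3LYP-D3(BJ)/def2-SVP), the barrier in electronic energy above the separated molecules in the gas phase reads 15.2 kcal/mol at B3LYP-D3(BJ)/def2-SVP, 21.3 kcal/mol at B3LYP-D3(BJ)/def2-TZVP, 23.3 kcal/mol at M06-2X/6-311+G(d,p), 13.2 kcal/mol at PBE0-D3(BJ)/def2-SVP and 24.2 kcal/mol at ωB97M-V/def2-TZVP. I take each shift in turn. In electronic energy in the gas phase, the change from B3LYP-D3(BJ)/def2-SVP to B3LYP-D3(BJ)/def2-TZVP//B3LYP-D3(BJ)/def2-SVP raises the barrier, counted from the separated molecules, by 6.1 kcal/mol. Next, in electronic energy in the gas phase, the change from B3LYP-D3(BJ)/def2-SVP to M06-2X/6-311+G(d,p)//B3LYP-D3(BJ)/def2-SVP raises the barrier, counted from the separated molecules, by 8.1 kcal/mol. Finally, in electronic energy in the gas phase, the change from B3LYP-D3(BJ)/def2-SVP to PBE0-D3(BJ)/def2-SVP//B3LYP-D3(BJ)/def2-SVP lowers the barrier, counted from the separated molecules, by 2.0 kcal/mol.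

Where does the step lead? The path has a -9.5 kcal/mol reaction energy at ωB97M-V/def2-TZVP//B3LYP-D3(BJ)/def2-SVP in the gas phase, in electronic energy, between the minima at the two ends of the path. The geometry's own method gives a -9.2 kcal/mol reaction energy at B3LYP-D3(BJ)/def2-SVP in the gas phase, in electronic energy, between the minima at the two ends of the path. The separated molecules show a -9.2 kcal/mol reaction energy at ωB97M-V/def2-TZVP//B3LYP-D3(BJ)/def2-SVP in the gas phase, in electronic energy, between the separate, relaxed molecules of the two sides. On the energy of the whole step, the blind forecast of -6.0 kcal/mol for the reaction energy in electronic energy between the separate, relaxed molecules of the two sides at ωB97M-V/def2-TZVP//B3LYP-D3(BJ)/def2-SVP in the gas phase came out 3.2 kcal/mol too high.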